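The ring in which the bonds change has five atoms, and all of them stand in this drawing: `Fc1c(F)c(F)c([N:5]=[N+:7]=[N-:3])c(F)c1F.CO[CH:4]=[CH2:9]>>CO[C@H:4]1[N:5](c2c(F)c(F)c(F)c(F)c2F)[N:7]=[N:3][CH2:9]1`. N5, N7 and N3 belong to the azide, C4 and C9 to the alkene. The step drawn here, read from left to right, is a 1,3-dipolar cycloaddition of an azide to an alkene. N5 carries the pentafluorophenyl ring and C4 carries the methoxy group. Two bonds form, N5-C4 and N3-C9, and C4-C9 drops to a single bond, as does N5-N7. One saddle point lies between the two sides, yet its barrier can be quoted in several ways. Which kind of energy is being quoted? From which starting point is it counted? And how high does each number come out?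

To fix the terms of the count, energies are given in electronic energy at ωB97M-V/def2-TZVP//B3LYP-D3(BJ)/def2-SVP in the gas phase and a barrier is counted from the separated molecules, unless something else is named. On that basis, the step costs a barrier that comes to 16.7 kcal/mol in electronic energy above the separated molecules at ωB97M-V/def2-TZVP//B3LYP-D3(BJ)/def2-SVP in the gas phase. Zero-point energy is the next kind to take up, and with it the calculation has a barrier that comes to 17.8 kcal/mol in electronic energy with zero-point energy above the separated molecules at ωB97M-V/def2-TZVP//B3LYP-D3(BJ)/def2-SVP in the gas phase. Enthalpy comes next, with a barrier that comes to 17.2 kcal/mol in enthalpy above the separated molecules at ωB97M-V/def2-TZVP//B3LYP-D3(BJ)/def2-SVP in the gas phase. Free energy then brings a barrier that comes to 30.1 kcal/mol in free energy (harmonic, 1 atm) above the separated molecules at ωB97M-V/def2-TZVP//B3LYP-D3(BJ)/def2-SVP in the gas phase.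

The treatment of low modes after Grimme gives each vibration an entropy between that of a harmonic oscillator and that of a free rotor, the softer the vibration the closer to the rotor, while zero-point energy and enthalpy stay harmonic. This treatment leads to a barrier that comes to 31.2 kcal/mol in free energy (low modes after Grimme, 1 atm) above the separated molecules at ωB97M-V/def2-TZVP//B3LYP-D3(BJ)/def2-SVP in the gas phase. The standard state is the last thing to change. For the harmonic treatment, the step then shows a barrier that comes to 28.2 kcal/mol in free energy (harmonic, 1 M) above the separated molecules at ωB97M-V/def2-TZVP//B3LYP-D3(BJ)/def2-SVP in the gas phase. With low modes after Grimme, the same change brings a barrier that comes to 29.3 kcal/mol in free energy (low modes after Grimme, 1 M) above the separated molecules at ωB97M-V/def2-TZVP//B3LYP-D3(BJ)/def2-SVP in the gas phase.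

All of these numbers count from the separated molecules. From a second place to start, the calculation has a barrier that comes to 23.5 kcal/mol in electronic energy above the complex of the two partners at ωB97M-V/def2-TZVP//B3LYP-D3(BJ)/def2-SVP in the gas phase. Free energy on the same start, with low modes after Grimme, comes out as a barrier that comes to 25.0 kcal/mol in free energy (low modes after Grimme, 1 M) above the complex of the two partners at ωB97M-V/def2-TZVP//B3LYP-D3(BJ)/def2-SVP in the gas phase. How far apart do the two zeros lie? Counted from the complex of the two partners the barrier in electronic energy at B3LYP-D3(BJ)/def2-SVP in the gas phase is 9.0 kcal/mol higher than counted from the separated molecules. The depth of the complex is no sharp number here: in a double-zeta basis close partners borrow each other's basis functions, and that lowers both the complex and the transition state by a few kcal/mol against the separated molecules.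

Where does the step lead? The ring closes to `CO[C@@H]1CN=NN1c1c(F)c(F)c(F)c(F)c1F`. The path shows a reaction energy that comes to -19.4 kcal/mol in electronic energy between the minima at the two ends of the path at B3LYP-D3(BJ)/def2-SVP in the gas phase. The step has a reaction energy that comes to -25.0 kcal/mol in electronic energy between the minima at the two ends of the path at ωB97M-V/def2-TZVP//B3LYP-D3(BJ)/def2-SVP in the gas phase.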